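`C[C:9]#[N+:4][O-:2].c1coc([CH:5]=[O:3])n1`

Two groups stand at the reacting atoms as drawn: a methyl group on C9 of `C[C:9]#[N+:4][O-:2]`, and an oxazole ring on C5 of `c1coc([CH:5]=[O:3])n1`, joined through the ring carbon that lies between the ring nitrogen and the ring oxygen. The right side of the reaction is `C[C:9]1=[N:4][O:2][C@@H:5](c2ncco2)[O:3]1`.

The step drawn here, read from left to right, is a 1,3-dipolar cycloaddition of a nitrile oxide to a carbonyl group.

On the left stand two separate molecules. The nitrile oxide is an open chain of the methyl carbon, C9, N4 and O2, with a triple bond between C9 and N4, a formal plus charge on N4 and a formal minus charge on O2. The aldehyde has a double bond between C5 and O3, and C5 also bears one hydrogen. The product is one neutral molecule built on a five-membered ring of two carbons, two oxygens and one nitrogen. Two bonds are new on the product side: C9-O3 and O2-C5. O3-C5 drops to a single bond. C9-N4 is drawn double on the product side, and both formal charges are gone. In the product, C9 bears the methyl group and is singly bonded to O3. C5 bears the hydrogen, the oxazole ring, O2 and O3, and it is drawn as a stereocentre with one configuration.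

The geometries come from B3LYP-D3(BJ)/def2-SVP and stay the same at both levels; electronic energies in the gas phase are used throughout; a reaction energy is the difference between the separate, relaxed molecules of the two sides. From B3LYP-D3(BJ)/def2-SVP to ωB97M-V/def2-TZVP this step's reaction energy goes from -30.8 kcal/mol to -39.6 kcal/mol; that is a shift of -8.8 kcal/mol. In this class, with 73 steps counted, the shift has a median of -7.9 kcal/mol, eight of ten from -9.0 kcal/mol to -6.8 kcal/mol; among those counted, this step lies inside that span. For a further step in this class, take 7.9 kcal/mol off the value at B3LYP-D3(BJ)/def2-SVP, and the result estimates its reaction energy at ωB97M-V/def2-TZVP, allowing 1.1 kcal/mol, that span's farthest reach from its median; the margin is on the shift between the two levels alone, not on how accurate either level is. On this step: -30.8 kcal/mol less 7.9 kcal/mol gives -38.7 kcal/mol; at ωB97M-V/def2-TZVP the calculation gives -39.6 kcal/mol; the difference, 0.9 kcal/mol, is inside the margin.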